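In `COC(OC)[C:8]#[N+:1][N-:4][C:9](OC)=[CH2:2]>>COC(OC)[C:8]1=[N:1][N:4]=[C:9](OC)[CH2:2]1` one new bond has to be made, C8-C2, and no bond is drawn as breaking. As drawn, from left to right, this step is a 1,5-electrocyclisation of an N-vinyl nitrile imine. The other changes in the drawing are shifts within the chain: C9-C2 drops to a single bond, N4-C9 rises to a double bond, and C8-N1 goes from triple to double. N1 bears the formal positive charge and N4 the formal negative charge. C8 carries the dimethoxymethyl group, C9 carries a methoxy group, and C2 is a methylene end. The product is a five-membered ring. Three questions are open. How close do the two terminal carbons stand at the transition state? How far have the bonds of the chain moved by then? Does the closure run in one stage or in several?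

Here, by bond order is meant the Wiberg bond order in the IAO basis, by charge the IAO charge, at B3LYP-D3(BJ)/def2-SVP. The optimised saddle point has a C8-C2 distance of 2.49 Å at the transition state, and the finished ring has a C8-C2 distance of 1.50 Å at the product end of the path. The new bond shows a bond order of 0.29 for C8-C2 at the transition state, and C8-C2 has made 23% of its change in bond order. Along the chain, the calculation finds a bond order of 2.05 for C8-N1, a bond order of 1.50 for C9-C2 and a bond order of 1.23 for N4-C9. Between the two nitrogens, the same structure has a bond order of 1.37 for N4-N1. Which of the two joining carbons changes in charge on the way to the saddle point? The calculation assigns a charge of -0.05 e on C8 at the reactant end of the path and a charge of 0.01 e on C8 at the transition state. For the methylene end it assigns a charge of -0.42 e on C2 at the reactant end of the path and a charge of -0.42 e on C2 at the transition state. The saddle point is early, and the path runs in one stage.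

How high is the climb to this point? In what comes next, unless the sentence names something else, read every energy as electronic energy at ωB97M-V/def2-TZVP on geometries from B3LYP-D3(BJ)/def2-SVP in the gas phase and every barrier as measured from the reactant at its lowest located minimum. The calculation arrives at a barrier of 10.5 kcal/mol at ωB97M-V/def2-TZVP//B3LYP-D3(BJ)/def2-SVP in the gas phase, in electronic energy, above the reactant at its lowest located minimum. Where does the step end? The ring closure comes out with a -58.9 kcal/mol reaction energy at ωB97M-V/def2-TZVP//B3LYP-D3(BJ)/def2-SVP in the gas phase, in electronic energy, between the reactant and the product, each at its lowest located minimum.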